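`Br[C:6]#[N+:1][O-:5].CC(=O)N[C:7](C)=[CH2:4]`

Two bonds have to be made in this reaction, C6-C7 and O5-C4, and you can see both in `Br[C:6]#[N+:1][O-:5].CC(=O)N[C:7](C)=[CH2:4]>>CC(=O)N[C@@:7]1(C)[C:6](Br)=[N:1][O:5][CH2:4]1`. Take the left side of that line atom by atom. In `Br[C:6]#[N+:1][O-:5]`, C6 carries the bromine and is drawn triple-bonded to N1, which bears the formal plus charge, and N1 is joined to O5, which bears the formal minus charge. In `CC(=O)N[C:7](C)=[CH2:4]`, C7 carries the methyl group and the amide nitrogen, and C4 is the methylene end of the double bond C7-C4. On the left, C6 and C7 stand in separate molecules, and so do O5 and C4.

The step drawn here, read from left to right, is a 1,3-dipolar cycloaddition of a nitrile oxide to an alkene.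

Now read the right side. C6 is joined to C7, O5 is joined to C4, and N1 stays joined to O5, so a ring closes through C6, N1, O5, C4 and C7. C7-C4 drops to a single bond. C6-N1 is drawn triple on the left and double on the right, and the bromine stays on C6. C7 ends up with four neighbours: the amide nitrogen, the methyl group, C6 and C4. The drawn product `CC(=O)N[C@]1(C)CON=C1Br` holds a ring of five atoms. Every atom of the two reactants stands in this one molecule, so you have nothing to track that leaves.

You need two conventions for what comes next. What follows is electronic energy at B3LYP-D3(BJ)/def2-SVP in the gas phase, with each barrier counted from the complex of the two partners, wherever nothing else is named. The bond orders are of Wiberg's kind, in the IAO basis and the charges are IAO charges.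

Keep your eye on C6-C7 and O5-C4: the point at 3% of the stretch of the path in which the bonds change has an electronic energy at B3LYP-D3(BJ)/def2-SVP in the gas phase of 13.7 kcal/mol above the complex of the two partners, with 2.60 Å for C6-C7 (bond order 0.06), 2.53 Å for O5-C4 (0.06).

Where in the making of C6-C7 and O5-C4 does the transition state lie? The transition state comes at 33% of the stretch of the path in which the bonds change. And how far have the changes come there? Judged by how far the bond changes have come at the transition state, 28% on average (under 40% early, over 60% late), the transition state is early; the per cent of the stretch says where it lies on the way, which is another measure. How high is the barrier to making C6-C7 and O5-C4? The calculation gives a barrier of 19.5 kcal/mol in electronic energy above the complex of the two partners at B3LYP-D3(BJ)/def2-SVP in the gas phase. Beside it stands a barrier of 22.9 kcal/mol in electronic energy above the complex of the two partners at ωB97M-V/def2-TZVP//B3LYP-D3(BJ)/def2-SVP in the gas phase. Along the path the bonds change in one stage.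

Back on the path, look again at C6-C7 and O5-C4: the point at 48% of the stretch of the path in which the bonds change has an electronic energy at B3LYP-D3(BJ)/def2-SVP in the gas phase of 16.8 kcal/mol above the complex of the two partners, with 2.11 Å for C6-C7 (bond order 0.45), 2.11 Å for O5-C4 (0.43).

The point at 48% of that stretch is not the path's end: its energy stands 51.0 kcal/mol above the minimum at the product end of the path. For the reaction as drawn, the calculation finds a -34.2 kcal/mol reaction energy in electronic energy between the minima at the two ends of the path at B3LYP-D3(BJ)/def2-SVP in the gas phase. This step's reaction energy is better taken from ωB97M-V/def2-TZVP, which on the same geometries gives -44.2 kcal/mol.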